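An ethyl group and an aminomethyl group share one ring carbon, and a methylene end stands on the neighbouring ring carbon, in `C=[C:7]1[O:1][C:3]1(CC)[CH2:9]N>>C=[C:7]([CH2:9]N)[C:3](CC)=[O:1]`. A carbon-carbon bond forms, a carbon-carbon bond breaks, a carbon-oxygen bond breaks and a carbon-oxygen single bond becomes a double bond: this pattern the step shares with the other members of its class, steps that start from one molecule, all from two public data sets, all recomputed at one level. The class takes in which changing bonds share an atom and leaves out all else in a structure; in size the members go up to 10 non-hydrogen atoms.

What is the reactant? It is a three-membered ring of O1, C3 and C7. C3 bears the ethyl group and C9, the methylene carbon of the aminomethyl group, and C9 carries the amino nitrogen. C7 holds an exocyclic double bond to the methylene end, and O1 bridges C3 and C7.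

Which bonds change? C9-C3 breaks and C9-C7 forms, so the aminomethyl group ends up on C7. C7-O1 breaks, which opens the ring, and C3-O1 rises to a double bond.

What is new in the product? It is an open chain with a ketone at C3: O1 is the carbonyl oxygen, and C3 bears the ethyl group. C7 now bears C9 with its amino nitrogen.

What shape do the reacting atoms take between these two structures? At the saddle point they form a ring of four atoms.

Measured from the minimum at the reactant end of the path, the two barriers share one level, B3LYP-D3(BJ)/def2-SVP in the gas phase, which also gave geometries and harmonic frequencies; in this class one molecule passes through the saddle point. Vibrations keep half a quantum each even at absolute zero: the zero-point energy; its change on the way to the saddle point goes into the barrier. A correction of -3.4 kcal/mol leads from this step's barrier of 62.0 kcal/mol in electronic energy to 58.6 kcal/mol with zero-point energy. Among 101 steps of this class the correction runs from -4.4 kcal/mol to -2.2 kcal/mol in four cases of five, with -3.2 kcal/mol as its median; the step told here lies inside that range. The rule to carry over: electronic barrier less 3.2 kcal/mol gives the barrier with zero-point energy, within 1.2 kcal/mol for at least four in five counted steps. For this step the median correction gives 58.8 kcal/mol, the computed barrier 58.6 kcal/mol: a gap of 0.2 kcal/mol, inside the margin.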